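What stands on each side of the step `F[C@:9]1(CC2CCC2)[N:8]=[N:1]1>>F[C:9]CC1CCC1.[N:8]#[N:1]`, and which bonds separate the two sides?

The reacting atoms in `F[C@:9]1(CC2CCC2)[N:8]=[N:1]1` are C9, N8 and N1, which make up a three-membered ring; C9 is its one carbon, and on C9 sit a fluorine atom and a methylene group that leads on to a cyclobutane ring, while N8 and N1 carry no further group and the bond between them is drawn double.

The step drawn here, read from left to right, is a loss of dinitrogen from a diazirine to a carbene.

The product side holds two molecules, the carbene `F[C:9]CC1CCC1` and dinitrogen `[N:8]#[N:1]`. Two bonds break, C9-N8 and C9-N1, and with them the three-membered ring is gone. No bond is new between atoms that were apart in the reactant. N8 and N1 end as one molecule of their own, with N8-N1 drawn triple in `[N:8]#[N:1]`. C9, drawn with four bonds in the reactant, is drawn with two in the carbene, and it carries no hydrogen on either side.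

The two reaction energies told here are taken between the separate, relaxed molecules of the two sides, as the product side's energy less the reactant side's; throughout this class one molecule becomes two; the geometries, the harmonic frequencies and the energies all come from one level, B3LYP-D3(BJ)/def2-SVP in the gas phase; 298.15 K, every species an ideal gas at 1 atm. This step's reaction energy is 14.3 kcal/mol in electronic energy and -0.5 kcal/mol in free energy: a correction of -14.8 kcal/mol. One molecule ends as two, so vibration has turned into free motion: the entropy term alone comes to -11.7 kcal/mol; the remaining -3.1 kcal/mol of the correction comes from zero-point energy and thermal enthalpy. Class aside, over 8,144 computed steps in which one molecule becomes two, none larger than 24 non-hydrogen atoms, the corrections have their median at -15.1 kcal/mol; -17.1 kcal/mol to -13.3 kcal/mol holds four in five; a step of an unknown class can go by this: take 15.1 kcal/mol off its electronic reaction energy, give or take 2.0 kcal/mol. That margin comes from the steps counted, most of which lose a small molecule, and does not hold for every class: many steps that split a molecule take off about 18 kcal/mol. Set apart as this class, 107 counted steps show a median correction of -14.3 kcal/mol, with -14.8 kcal/mol to -12.9 kcal/mol for four in five; this step lies at the lower end of that range. With the class known, take 14.3 kcal/mol off a further step's electronic reaction energy to get the one in free energy, with a margin of 1.4 kcal/mol, as far as that range reaches from the median; what the margin covers is the correction's spread, not the error of a reaction energy. On this step the coarser rule gives -0.8 kcal/mol against -0.5 kcal/mol computed: 0.3 kcal/mol apart, inside the coarser rule's margin of 2.0 kcal/mol. The class's rule yields 14.3 kcal/mol less 14.3 kcal/mol, that is 0.0 kcal/mol, and leaves 0.5 kcal/mol to the computed -0.5 kcal/mol: inside the class's margin of 1.4 kcal/mol; on this step the rule by the count of molecules is the closer of the two. This step's electronic reaction energy is better taken from ωB97M-V/def2-TZVP, which on the same geometries gives +8.1 kcal/mol.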